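`N#CC[N:4]=[N+:8]=[N-:7].CCO[C:1]#[CH:6]`

Two bonds have to be made and none broken: N4-C6 and N7-C1, in the reaction `N#CC[N:4]=[N+:8]=[N-:7].CCO[C:1]#[CH:6]>>CCO[c:1]1[n:7][n:8][n:4](CC#N)[cH:6]1`. Each joins a nitrogen of one molecule to a carbon of the other. The step drawn here, read from left to right, is a 1,3-dipolar cycloaddition of an azide to an alkyne.

The azide is `N#CC[N:4]=[N+:8]=[N-:7]`. Its three nitrogens run in a chain, N4, N8, N7, with N8 in the middle carrying the formal plus charge and N7 at the open end carrying the formal minus charge. N4 is the nitrogen joined to carbon: it bears a methylene group, and that methylene carries a cyano group. The cyano group is drawn unchanged on both sides of the arrow.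

The alkyne is `[CH:6]#[C:1]OCC`. Its two reacting atoms are the carbons of the triple bond C6-C1. C1 bears an ethoxy group through its oxygen, and C6 is the terminal carbon with its one hydrogen. The two ends of the triple bond are different, and so are the two ends of the azide, which gives the drawing a definite orientation: the substituted nitrogen N4 meets the hydrogen-bearing carbon C6, and the open end N7 meets the ethoxy-bearing carbon C1.

N8-N7 is drawn as a double bond in the azide and C6-C1 as a triple bond in the alkyne; in the product both are bonds of the ring. What is new in `CCO[c:1]1[cH:6][n:4](CC#N)[n:8][n:7]1` is a five-membered ring of three nitrogens and two carbons, closed by N4-C6 and N7-C1, with the ethoxy group on C1, the hydrogen on C6 and the cyanomethyl arm on N4.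

Barriers from the separated molecules, in electronic energy, in the gas phase, on geometries optimised at B3LYP-D3(BJ)/def2-SVP. Between B3LYP-D3(BJ)/def2-SVP and B3LYP-D3(BJ)/def2-TZVP this step's barrier moves by +4.0 kcal/mol: from 14.3 kcal/mol to 18.3 kcal/mol. The 125 steps of its class computed alike show +3.6 kcal/mol in the median for that change, eight of ten between +3.0 kcal/mol and +4.8 kcal/mol: this step lies inside that span. A next step of this class computed alike: its barrier at B3LYP-D3(BJ)/def2-SVP plus the class's median, give or take 1.2 kcal/mol, is what to expect at B3LYP-D3(BJ)/def2-TZVP: it held in eight of ten or more of these steps. On this step itself 14.3 kcal/mol with the median added gives 17.9 kcal/mol, 0.4 kcal/mol from the 18.3 kcal/mol at B3LYP-D3(BJ)/def2-TZVP: within that allowance.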